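I look at the reactant, `C/[CH:5]=[C:4](\O)[C:6](C)(C)[CH:1]=O`. C4 carries the hydroxyl group and is double-bonded to C5. C5 bears a methyl group and a hydrogen. C6 sits next to C4 and holds two methyl groups and the formyl carbon C1. That is an enol with a formyl group on the neighbouring quaternary carbon.

Two products are on offer. I take channel 2 as `C/[CH:5]=[C:4](\O)[C:6](C)(C)[CH:1]=O>>C[CH:5]1[C:4](O)([CH:1]=O)[C:6]1(C)C`. Here C6-C1 breaks, C4-C1 forms and C6-C5 forms. In the product C4, C5 and C6 make a three-membered ring, and C4 holds both the hydroxyl and the formyl group.

Channel 1 is `C/[CH:5]=[C:4](\O)[C:6](C)(C)[CH:1]=O>>C[C@@H:5]([CH:1]=O)[C:4](O)=[C:6](C)C`. Again C6-C1 breaks. This time C1-C5 forms. C4-C5 drops to a single bond and C6-C4 rises to a double bond. The product is another enol, with the formyl group now on C5.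

In both channels the reacting atoms form a ring of four atoms at the saddle point. What differs is where C1 lands and what the skeleton does beside it.

What would one say from the drawings alone? The forecaster reasoned that channel 1 only shifts the formyl group over three carbons while the double bond moves over. It thought that the enol part would keep its delocalisation at the saddle point. It expected a product about as stable as the reactant. For channel 2 the forecaster argued that a small ring would have to be built and the enol double bond given up in one motion. It pictured the ring product as less stabilised than either enol. The forecaster expected that channel 1 would have the clearly lower barrier.

Now the saddle points. I fix my terms: bond orders are Wiberg bond orders in the IAO basis, at B3LYP-D3(BJ)/def2-SVP on the data set's geometries.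

Channel 2 comes up now. On its three bonds: C4-C1 stands at 80% of its change in bond order at the transition state of channel 2, C6-C5 stands at 44% of its change in bond order, and C6-C1 stands at 14% of its change in bond order. I note that at the transition state of channel 2, C6-C1 is less advanced than C4-C1. The calculation gives a synchronicity of 0.63 at the transition state of channel 2.

Then channel 1. On its two bonds: C1-C5 stands at 53% of its change in bond order at the transition state of channel 1, and C6-C1 stands at 48% of its change in bond order. Side by side, the synchronicity at the transition state of channel 1, 0.95, is larger than that at the transition state of channel 2, 0.63. On position: the transition state is central in both channels.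

Now I need energies. My convention: energies are given in electronic energy at B3LYP-D3/TZVP in the gas phase, unless something else is named, and a barrier is counted from the reactant as the data set optimised it on its own. The energies are the RGD1 data set's own, at B3LYP-D3/TZVP; the set assigned each saddle point to its reaction with a trained classifier and reports no path followed from any of them at a DFT level; bond orders and charges are ours, at B3LYP-D3(BJ)/def2-SVP on the data set's geometries.

I check the two product sides, and the calculation gives that the reaction energy in electronic energy at B3LYP-D3/TZVP in the gas phase (between the molecules of the two sides, each as the data set optimised it on its own) on channel 2, 8.0 kcal/mol, is higher than that on channel 1, 0.1 kcal/mol.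

How high are the barriers? On which channel: the blind forecast that channel 1 would have the lower barrier holds: the barrier in electronic energy at B3LYP-D3/TZVP in the gas phase (above the reactant as the data set optimised it on its own) on channel 1, 51.8 kcal/mol, is lower than that on channel 2, 73.2 kcal/mol. The calculation gives that the barrier in electronic energy at B3LYP-D3/TZVP in the gas phase (above the reactant as the data set optimised it on its own) of channel 2 lies 21.4 kcal/mol above that of channel 1. On the size of the gap: the blind forecast of 10.0 kcal/mol for the gap by which channel 1 would lie below the other, both barriers taken in electronic energy at B3LYP-D3/TZVP in the gas phase (above the reactant as the data set optimised it on its own), came out 11.4 kcal/mol too small. I commit to the verdict of the calculation: channel 1 is favoured over channel 2, of the channels that the data set holds from this reactant.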